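What the forecaster could see was the drawn step and the bonds that change. What it could not see was any number of the calculation.

The step as drawn is `C=CC/[N+:5]([O-:4])=[CH:8]/c1ccccc1.C[C:6]#[CH:1]>>C=CC[N:5]1[O:4][CH:1]=[C:6](C)[C@H:8]1c1ccccc1`. As drawn, from left to right, this step is a 1,3-dipolar cycloaddition of a nitrone to an alkyne. Partner A is `C=CC/[N+:5]([O-:4])=[CH:8]/c1ccccc1`, which bears O4, N5 and C8, and partner B is `[CH:1]#[C:6]C`, which bears C1 and C6. Two bonds form, C8-C6 and O4-C1. C8 bears the phenyl group and C6 bears the methyl group, while C1 is the terminal alkyne carbon. C8-N5 drops to a single bond, and C6-C1 drops from a triple to a double bond. The product ring holds five atoms: N5, O4, C1, C6 and C8.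

How high should the barrier be? The forecaster reasoned that the linear triple bond of partner B had to distort on the way up. It reasoned that partner B carried no activating group. It thought that conjugation with the phenyl ring would stabilise partner A. The forecaster expected these features to raise the barrier, and it settled on a value from them.

What should the two new bonds look like at the transition state? The forecaster argued that the carbon-carbon interaction would be the stronger covalent one. C8-C6 should therefore be the shorter of the two, and O4-C1 should be somewhat longer.

Where on the path should that point lie? The forecaster judged the cycloaddition to be exothermic, and it expected the geometry to stay distant from the product bond lengths. The transition state should therefore lie early.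

Energies come first. Unless the sentence names something else, read every energy as electronic energy at ωB97M-V/def2-TZVP on geometries from B3LYP-D3(BJ)/def2-SVP in the gas phase and every barrier as measured from the complex of the two partners. The barrier in electronic energy above the complex of the two partners in the gas phase, always with the saddle point and the minima on both sides as optimised at B3LYP-D3(BJ)/def2-SVP, comes to 19.2 kcal/mol at B3LYP-D3(BJ)/def2-SVP, 19.7 kcal/mol at M06-2X/6-31G(d), 17.4 kcal/mol at PBE0-D3(BJ)/def2-SVP, 23.3 kcal/mol at ωB97X-D/6-311+G(d,p) and 21.8 kcal/mol at ωB97M-V/def2-TZVP. The blind forecast of 18.5 kcal/mol for the barrier in electronic energy above the complex of the two partners at ωB97M-V/def2-TZVP//B3LYP-D3(BJ)/def2-SVP in the gas phase proved 3.3 kcal/mol too low.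

Where does the path end? It closes with a reaction energy that comes to -40.9 kcal/mol in electronic energy between the minima at the two ends of the path at ωB97M-V/def2-TZVP//B3LYP-D3(BJ)/def2-SVP in the gas phase.

Which pairing of frontier orbitals lies closer in energy? The gap from the HOMO of partner B to the LUMO of partner A at B3LYP-D3(BJ)/def2-SVP, 5.9 eV, is smaller than the gap from the HOMO of partner A to the LUMO of partner B at B3LYP-D3(BJ)/def2-SVP, 6.9 eV.

Now the geometry of the saddle point. The optimised structure has a single imaginary frequency of 455i cm-1, and the path has a single stage. The carbon-carbon contact there comes out as a C8-C6 distance of 2.22 Å at the transition state. The forecast of 2.20 Å for C8-C6 proved 0.02 Å too short, which counts as a hit. The contact to oxygen comes out as an O4-C1 distance of 2.03 Å. The forecast of 2.30 Å for O4-C1 proved 0.27 Å too long. The finished ring has a C8-C6 distance of 1.52 Å at the product end of the path and an O4-C1 distance of 1.36 Å.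

The last question concerns the electrons in these bonds. Bond orders are Wiberg bond orders in the IAO basis and charges are IAO charges, at B3LYP-D3(BJ)/def2-SVP. The two new bonds carry C8-C6 with a bond order of 0.32 at the transition state and O4-C1 with a bond order of 0.36. The bonds already present in the partners carry C8-N5 with a bond order of 1.32, C6-C1 with a bond order of 2.45 and N5-O4 with a bond order of 1.20. The oxygen end of the dipole starts with -0.50 e on O4 at the reactant end of the path and arrives at -0.42 e on O4 at the transition state.

How far have the new bonds come at the saddle point? Here C8-C6 stands at 33% of its change in bond order, and O4-C1 stands at 34% of its change in bond order. In the calculation, at the transition state, O4-C1 and C8-C6 are about equally far along, with a synchronicity of 0.99 at the transition state. Over the pair, the two forming bonds have made 33% of their change in bond order on average at the transition state. The blind forecast that the transition state would be early holds: the transition state is early.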